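In `C[C:9]#[N+:8][O-:5].C[C:2](C(F)(F)F)=[O:6]>>C[C:9]1=[N:8][O:5][C@@:2](C)(C(F)(F)F)[O:6]1`, how high is the barrier, and where along the path does the transition state lie?

Let us take it slowly, and read the drawing before we reach for any number. Start at the reactant end, with the two partners as drawn. The nitrile oxide `C[C:9]#[N+:8][O-:5]` is a chain of three atoms: C9 carries a methyl group and is triple-bonded to N8, N8 bears the positive charge, and O5, bonded to N8, bears the negative charge. The ketone `C[C:2](C(F)(F)F)=[O:6]` has its carbonyl carbon C2 double-bonded to O6, and C2 also carries a methyl group and a trifluoromethyl group.

Now turn to the right-hand side of the drawing. The product `C[C:9]1=[N:8][O:5][C@@:2](C)(C(F)(F)F)[O:6]1` has a ring of five atoms: C9, N8, O5, C2 and O6. Three of these come from the nitrile oxide and two from the ketone. Two bonds form to close that ring, C9-O6 and O5-C2, so each end of the three-atom chain is tied to an atom of the carbonyl group. O6-C2 drops to a single bond. C9-N8 is drawn triple on the left and double on the right. The formal charges on N8 and O5 stand on the left side alone. In the ring, C2 carries the methyl group, the trifluoromethyl group, O5 and O6.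

As drawn, from left to right, this step is a 1,3-dipolar cycloaddition of a nitrile oxide to a carbonyl group.

With the drawing read, we can put numbers on the path. One convention to keep in mind: what follows is electronic energy at B3LYP-D3(BJ)/def2-SVP in the gas phase wherever nothing else is named, with each barrier counted from the complex of the two partners. The bond orders are of Wiberg's kind, in the IAO basis.

Now watch two pairs of atoms, C9 with O6 and O5 with C2. At 27% of the stretch of the path in which the bonds change the electronic energy at B3LYP-D3(BJ)/def2-SVP in the gas phase is 12.1 kcal/mol above the complex of the two partners, with C9-O6 at 2.17 Å (bond order 0.14), O5-C2 at 2.17 Å (0.20).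

Where does the transition state lie? The transition state lies at 41% of the stretch of the path in which the bonds change.

How far have the bond changes come at the transition state? Judged by how far the bond changes have come at the transition state, 30% on average (under 40% early, over 60% late), the transition state is early; the per cent of the stretch says where it lies on the way, which is another measure.

How high is that transition state? The calculation gives a barrier of 14.1 kcal/mol in electronic energy above the complex of the two partners at B3LYP-D3(BJ)/def2-SVP in the gas phase. Beside it stands a barrier of 14.2 kcal/mol in electronic energy above the complex of the two partners at ωB97M-V/def2-TZVP//B3LYP-D3(BJ)/def2-SVP in the gas phase.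

The path has a single stage.

Go back once more to C9-O6 and O5-C2. At 99% of the stretch of the path in which the bonds change the electronic energy at B3LYP-D3(BJ)/def2-SVP in the gas phase is 23.4 kcal/mol below the complex of the two partners, with C9-O6 at 1.41 Å (bond order 0.98), O5-C2 at 1.51 Å (0.88). At 99% of that stretch the path is not yet at its end: the energy there lies 5.0 kcal/mol above the minimum at the product end of the path. The step has a reaction energy in electronic energy between the minima at the two ends of the path at B3LYP-D3(BJ)/def2-SVP in the gas phase that comes to -28.4 kcal/mol. B3LYP-D3(BJ)/def2-SVP puts this step's reaction energy too high: on the same geometries ωB97M-V/def2-TZVP gives -36.9 kcal/mol.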